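Let us put the step on the board and read the groups off it: `COC(OC)[C:7]#[N+:1][CH-:4]/[CH:5]=[CH:9]\[CH3:10]>>COC(OC)/[CH:7]=[N:1]/[CH:4]=[CH:5]\[CH:9]=[CH2:10]`. C7, the nitrile carbon, carries a dimethoxymethyl group and is joined to N1. C4 carries one hydrogen and links N1 to the vinyl unit of C5 and C9. C9 carries the methyl carbon C10, and H10 is one of the three hydrogens on C10. As drawn, from left to right, this step is a [1,6] shift of hydrogen from a methyl group, cis to the dipole on the far carbon of the vinyl group, to the nitrile carbon of a C-vinyl nitrile ylide, giving a 2-azatriene.

Setting the two sides against each other, H10-C10 breaks and H10-C7 forms. In the same step C10-C9 rises to a double bond, C5-C4 rises to a double bond, C9-C5 drops to a single bond, and C7-N1 drops from a triple to a double bond. For all that comes next, the charges are IAO charges and the bond orders are of Wiberg's kind, in the IAO basis, at B3LYP-D3(BJ)/def2-SVP.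

C4-N1 is drawn single on both sides of the arrow, so what bond order does it carry at the saddle point? How long are the two bonds to H10 there, and how far has each come? What charge does H10 carry in transit? And how high is the climb?

We begin with the ends of the path, which have an H10-C10 distance of 1.10 Å at the reactant end of the path and an H10-C7 distance of 1.11 Å at the product end of the path. The optimised saddle point has H10-C7 at 1.42 Å and H10-C10 at 1.30 Å at the transition state. Now the progress of each bond: H10-C7 has covered 43% of the way to its product bond order, and H10-C10 has covered 44% of the way to its product bond order. At the transition state, H10-C10 and H10-C7 are about equally far along. The calculation assigns the pair a synchronicity of 0.99 at the transition state. Where does this point lie between reactant and product? The saddle point is central, and the path runs in one stage.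

Along the carbon chain, the saddle point has a bond order of 1.27 for C10-C9 at the transition state, a bond order of 1.31 for C5-C4 and a bond order of 1.55 for C9-C5. The bond we left open carries a bond order of 1.41 for C4-N1.

Next, the migrating hydrogen itself. We find a charge of 0.15 e on H10 at the reactant end of the path and a charge of 0.13 e on H10 at the transition state.

Now for the climb. The setting, unless another is named: electronic energy, ωB97M-V/def2-TZVP//B3LYP-D3(BJ)/def2-SVP, the gas phase, with a barrier measured from the reactant at its lowest located minimum. The calculation finds a 16.1 kcal/mol barrier above the reactant at its lowest located minimum, in electronic energy at ωB97M-V/def2-TZVP//B3LYP-D3(BJ)/def2-SVP in the gas phase. Where does the step end? It closes with a -28.0 kcal/mol reaction energy between the reactant and the product, each at its lowest located minimum, in electronic energy at ωB97M-V/def2-TZVP//B3LYP-D3(BJ)/def2-SVP in the gas phase.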